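`C=C/[CH:5]=[N+:3](/C)[O-:7].CS(=O)(=O)[C:4]#[N:6]>>C=C[C@H:5]1[N:3](C)[O:7][C:4](S(C)(=O)=O)=[N:6]1`

`C/[CH:5]=[N+:3](/C)[O-:7].CS(=O)(=O)[C:4]#[N:6]>>CS(=O)(=O)[C:4]1=[N:6][C@@H:5](C)[N:3](C)[O:7]1`

The two reactions shown share their class: either one, taken from left to right as drawn, is a 1,3-dipolar cycloaddition of a nitrone to a cyano group.

Both members share the cyanide partner, with a methylsulfonyl group on C4 of the C4-N6 triple bond, and both share the nitrone core, in which C5 is double-bonded to N3, N3 bears a methyl group and a positive charge, and O7 on N3 bears a negative charge. The left-hand side of each reaction holds two separate molecules, the nitrone and the cyanide, and the right-hand side holds one. That one molecule has a five-membered ring, running C5, N3, O7, C4, N6 and back to C5, and the formal charges on N3 and O7 are gone. Two bonds form: C5-N6 and O7-C4. C5-N3 drops to a single bond, and N6-C4 drops from a triple to a double bond. No pair of atoms bonded on the left-hand side is parted on the right-hand side. The one group that changes stands on C5: a vinyl group in the vinyl member, a methyl group in the methyl member. On the left-hand side it sits on the carbon end of the C5-N3 double bond; on the right-hand side it sits on the ring carbon C5, directly on an atom whose bonds change.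

Lower means more negative or less positive, and a lower member is named only where the two differ by more than 1.0 kcal/mol; the same structures, optimised at B3LYP-D3(BJ)/def2-SVP, are used for both kinds of energy, and the harmonic frequencies come from that level; for both members the reaction energy is taken between the separate, relaxed molecules of the two sides, right-hand side less left-hand side; the four reaction energies are computed at B3LYP-D3(BJ)/def2-SVP for the gas phase; in the free energies the temperature is 298.15 K and each molecule is an ideal gas at 1 atm; where two molecules become one, the free motion of two is traded for vibration in one, and the entropy so lost puts the reaction energy in free energy above the electronic one.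

Taken in electronic energy, the reaction energy is -26.8 kcal/mol in the vinyl member's case and -33.5 kcal/mol in the methyl member's: the methyl member is lower in reaction energy by 6.7 kcal/mol.

The vinyl member's reaction energy in free energy amounts to -10.6 kcal/mol, the methyl member's to -16.6 kcal/mol; the two differ by 6.0 kcal/mol, with the methyl member the lower.

Run the methyl member's reaction forwards and the vinyl member's backwards, on paper: the energy of that exchange is the methyl member's reaction energy less the vinyl member's.

The vinyl member's reaction energy shifts by +16.2 kcal/mol between electronic energy and free energy; the methyl member's shifts by +16.9 kcal/mol: the difference goes from -6.7 kcal/mol to -6.0 kcal/mol, a change of 0.7 kcal/mol.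

In this class, where 48 pairs of 43 reactions are counted, signs aside, the median is 16.5 kcal/mol for a reaction energy's shift and 0.4 kcal/mol for a difference's change, and 0.7 kcal/mol bounds the change in eight pairs out of ten; a lower member is named in electronic energy in 27 pairs; in free energy that member stays lower in 26, gives way in none, and the call is too close in 1; this pair is one of the pairs counted for the class.

Given a further pair from this class, no correction is applied: the difference in electronic energy is taken over in free energy, and eight times out of ten that misses by 0.7 kcal/mol or less; the lower member stays the lower in 26 of 27 pairs that can be ranked; for a single reaction energy the median shift is 16.5 kcal/mol: at least twice a difference's 0.4 kcal/mol; what is measured is the change of the kind of energy, not the error of the harmonic treatment.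

The rule, applied to this pair, misses by 0.7 kcal/mol, within the 0.7 kcal/mol allowed; the methyl member stays the lower member, in electronic energy and in free energy.

How often such an estimate holds was counted on some computed cases of the class; for further cases it may hold less often.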